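`CC(=O)OC[N+:3](=[CH2:7])[C-:4](C)[CH:8]=[C:5](C)[CH3:1]`

We want two bonds on the board, H1-C7 and H1-C1, so let us write the step out in full: `CC(=O)OC[N+:3](=[CH2:7])[C-:4](C)[CH:8]=[C:5](C)[CH3:1]>>CC(=O)OC[N:3]([CH3:7])/[C:4](C)=[CH:8]\[C:5](C)=[CH2:1]`. H1-C7 forms and H1-C1 breaks, which carries H1 from the methyl carbon C1 on C5 to the methylene carbon C7 on N3. As drawn, from left to right, this step is a [1,6] shift of hydrogen from a methyl group, cis to the dipole on the far carbon of the vinyl group, to the methylene end of a vinyl azomethine ylide, giving an N-methyl-1-aminodiene.

Around that transfer, the drawn structures rearrange other bonds as well. C1-C5 rises to a double bond, and C8-C4 rises to a double bond. C5-C8 drops to a single bond, and N3-C7 drops to a single bond. On the left, N3 bears a positive formal charge and C4 a negative one; on the right, neither atom bears a formal charge. The ester chain on N3 stands unchanged on both sides, and so do the methyl group on C4 and the second methyl group on C5.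

We have the saddle point and the minima on both sides as optimised at B3LYP-D3(BJ)/def2-SVP, and each other level we use is a single point on those geometries. So our questions are plain. How high is the barrier for H1 to pass from C1 to C7? What does each other level give for it? What reaction energy belongs to the step, level by level? And how far does each barrier stand from the one at the geometry's own level?

The setting, unless another is named: electronic energy, B3LYP-D3(BJ)/def2-SVP, the gas phase, with a barrier measured from the reactant at its lowest located minimum. The calculation finds for the transfer of H1 a barrier of 4.7 kcal/mol at B3LYP-D3(BJ)/def2-SVP in the gas phase, in electronic energy, above the reactant at its lowest located minimum. Taking the basis sets in turn, we next write down a barrier of 4.6 kcal/mol at B3LYP-D3(BJ)/6-31G(d)//B3LYP-D3(BJ)/def2-SVP in the gas phase, in electronic energy, above the reactant at its lowest located minimum. Taking the functionals in turn, we then add a barrier of 3.2 kcal/mol at PBE0-D3(BJ)/def2-SVP//B3LYP-D3(BJ)/def2-SVP in the gas phase, in electronic energy, above the reactant at its lowest located minimum.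

Now the far end of the path, `C=C(C)/C=C(/C)N(C)COC(C)=O`. For the whole step we write a -25.4 kcal/mol reaction energy at B3LYP-D3(BJ)/def2-SVP in the gas phase, in electronic energy, between the reactant and the product, each at its lowest located minimum. In the same order, the next entry on the board is a -27.0 kcal/mol reaction energy at B3LYP-D3(BJ)/6-31G(d)//B3LYP-D3(BJ)/def2-SVP in the gas phase, in electronic energy, between the reactant and the product, each at its lowest located minimum. Beneath it we put a -25.3 kcal/mol reaction energy at PBE0-D3(BJ)/def2-SVP//B3LYP-D3(BJ)/def2-SVP in the gas phase, in electronic energy, between the reactant and the product, each at its lowest located minimum.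

Now we return to the barriers and set each single point beside the geometry's own level. With B3LYP-D3(BJ)/def2-SVP as the reference, B3LYP-D3(BJ)/6-31G(d)//B3LYP-D3(BJ)/def2-SVP moves the barrier, counted from the reactant at its lowest located minimum, by no more than 0.1 kcal/mol, in electronic energy in the gas phase: the two values count as about the same. With B3LYP-D3(BJ)/def2-SVP as the reference, PBE0-D3(BJ)/def2-SVP//B3LYP-D3(BJ)/def2-SVP gives a barrier, counted from the reactant at its lowest located minimum, that is 1.5 kcal/mol lower, in electronic energy in the gas phase.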